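In `c1c(cc(CN2CCn3cc(C(OCC)=O)[c:7](c3C2=O)[O-:3])cc1)F.C[CH2:4][Br:6]>>[O:3]([CH2:4]C)[c:7]1c(C(OCC)=O)cn2CCN(C(c21)=O)Cc1cc(ccc1)F.[Br-:6]`, O3 carries the negative charge and sits on the ring carbon C7. The two ring carbons next to C7 each bear a carbonyl group: one belongs to the ethyl ester, the other to the amide of the second ring, whose nitrogen holds the fluorobenzyl group. In the bromoethane, C4 is the methylene carbon, and it holds Br6 and a methyl group.

Between the two sides, the O3-C4 bond forms and the C4-Br6 bond breaks. In the product, O3 holds the ethyl group, the ester and the amide are drawn unchanged, and bromide stands alone as the second product. In kind, the step is an SN2 attack on an alkyl halide by an aryloxide.

How high is the barrier of this step? Is that a single number, or does it depend on the kind of energy and on where the count begins?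

For the numbers below, the measure is gas-phase electronic energy, from the isolated molecules, where nothing else is named. Geometries and energies come from a neural network potential, OrbMol v2. This step has a 2.4 kcal/mol barrier, in electronic energy, above the isolated molecules. The barrier comes from one initial conformer.

What happens to that number on going from electronic energy to free energy? Treating low modes after Grimme places the entropy of each vibration between that of a harmonic oscillator and that of a free rotor, the softer the vibration the closer to the rotor, while zero-point energy and enthalpy stay harmonic. The barrier counted from the separate molecules rises by 12.9 kcal/mol as free energy (low modes treated after Grimme, 1 atm and 298 K) replaces electronic energy. The step then has a 15.3 kcal/mol barrier, in free energy, above the isolated molecules.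

Does the number stay the same when the count begins somewhere other than the isolated molecules? The same saddle point also carries a 15.7 kcal/mol barrier, in electronic energy, above the complex of the two partners. From the complex of both partners the electronic barrier is 13.3 kcal/mol higher than from the isolated molecules. Its counterpart in the other kind of energy is a 16.5 kcal/mol barrier, in free energy, above the complex of the two partners. The potential was fitted to ωB97M-V with def2-TZVPD.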